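`CCC[C:6](=[CH2:2])[CH2:5][O:9][C:3](OC)=[CH2:7]`

A: Start with the bonds. C7-C2 forms, and O9-C5 breaks. Around them, C3-O9 rises to a double bond and C5-C6 rises to a double bond. C7-C3 drops to a single bond, and C6-C2 drops to a single bond.

B: Show me both sides.

A: The reactant is `CCC[C:6](=[CH2:2])[CH2:5][O:9][C:3](OC)=[CH2:7]` and the product is `CCC[C:6]([CH2:2][CH2:7][C:3](OC)=[O:9])=[CH2:5]`. The propyl group stays on C6 and the methoxy group stays on C3 throughout.

B: What shape do the reacting atoms take at the saddle point?

A: They form a ring of six atoms, a chair. The saddle point and the minima on both sides were optimised at B3LYP-D3(BJ)/def2-SVP in the gas phase; every other level is a single point on those geometries.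

B: Then two things are open. How high is the barrier at the geometry's own level, and what does each of the other levels make of it?

A: The convention comes ahead of any number: energies are given in electronic energy at B3LYP-D3(BJ)/def2-SVP in the gas phase, unless something else is named, and a barrier is counted from the reactant at its lowest located minimum. At the geometry's own level the rearrangement has a 21.0 kcal/mol barrier in electronic energy above the reactant at its lowest located minimum at B3LYP-D3(BJ)/def2-SVP in the gas phase.

B: And the other three, by name?

A: The next one assigns the step a 25.7 kcal/mol barrier in electronic energy above the reactant at its lowest located minimum at M06-2X/6-311+G(d,p)//B3LYP-D3(BJ)/def2-SVP in the gas phase. After it stands a 22.0 kcal/mol barrier in electronic energy above the reactant at its lowest located minimum at PBE0-D3(BJ)/def2-TZVP//B3LYP-D3(BJ)/def2-SVP in the gas phase. The remaining one yields a 27.0 kcal/mol barrier in electronic energy above the reactant at its lowest located minimum at ωB97X-D/def2-SVP//B3LYP-D3(BJ)/def2-SVP in the gas phase.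

B: What about the energy of the product side?

A: For the geometry's own level the calculation finds a reaction energy of -36.8 kcal/mol in electronic energy between the separate, relaxed molecules of the two sides at B3LYP-D3(BJ)/def2-SVP in the gas phase. Taking the others in the same order, there is a reaction energy of -36.0 kcal/mol in electronic energy between the separate, relaxed molecules of the two sides at M06-2X/6-311+G(d,p)//B3LYP-D3(BJ)/def2-SVP in the gas phase. Then comes a reaction energy of -37.6 kcal/mol in electronic energy between the separate, relaxed molecules of the two sides at PBE0-D3(BJ)/def2-TZVP//B3LYP-D3(BJ)/def2-SVP in the gas phase. The list closes with a reaction energy of -38.7 kcal/mol in electronic energy between the separate, relaxed molecules of the two sides at ωB97X-D/def2-SVP//B3LYP-D3(BJ)/def2-SVP in the gas phase.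

B: Now the shifts in the barrier against the geometry's own level.

A: Set against B3LYP-D3(BJ)/def2-SVP, M06-2X/6-311+G(d,p)//B3LYP-D3(BJ)/def2-SVP raises the barrier, counted from the reactant at its lowest located minimum, by 4.7 kcal/mol, both in electronic energy in the gas phase.

B: And the other one you have?

A: Set against B3LYP-D3(BJ)/def2-SVP, ωB97X-D/def2-SVP//B3LYP-D3(BJ)/def2-SVP raises the barrier, counted from the reactant at its lowest located minimum, by 6.1 kcal/mol, both in electronic energy in the gas phase.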